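What could the forecaster see, and what was hidden from it? It saw the drawn structures, the list of bonds that change, and the question asked; no number of the calculation reached it. The whole step, with labels on the reacting atoms, is `C/[CH:9]=[O+:2]\[CH2-:8].Cl[CH:3]=[CH2:4]>>C[C@@H:9]1[O:2][CH2:8][C@@H:3](Cl)[CH2:4]1`. To fix the names, partner A is `[CH2-:8]/[O+:2]=[CH:9]\C`, which bears O2, C8 and C9, and partner B is `[CH2:4]=[CH:3]Cl`, which bears C3 and C4. In partner A the oxygen O2 carries the formal positive charge and C8 the formal negative one, while C9 bears a methyl group. In partner B the chlorine stands on C3, and C4 is a methylene end. C9-C4 forms and C8-C3 forms, so a ring closes, and the product as drawn is a five-membered ring with one oxygen in it.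

How did the forecaster get from there to its guesses? The forecaster reasoned that partner A would be short-lived and very reactive, with a high-lying occupied frontier orbital. It thought that the chlorine would do little to help the double bond accept electrons, so it expected a barrier somewhat above that of an alkene with an ester or cyano group. On the two new bonds, the forecaster argued that the methyl group on C9 should push orbital amplitude toward C8, and that C3 should offer the largest share of the empty orbital of the alkene. The forecaster concluded that C8-C3 should be the shorter of the two forming bonds at the transition state and that C9-C4 should be the longer one. The forecaster judged that a very reactive partner and a strongly exothermic step should place the transition state early, with both new bonds still long.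

What has to be known before anything else? The geometry of the saddle point, which has the endo shape and shows a single imaginary frequency of 189i cm-1. How far apart are C9 and C4 there? The optimised structure has C9-C4 measuring 2.62 Å at the transition state. The forecast of 2.45 Å for C9-C4 is 0.17 Å shorter than the calculated value. And the other pair of carbons? The same structure has C8-C3 measuring 2.68 Å. On this second distance, the forecast of 2.20 Å for C8-C3 is 0.48 Å shorter than the calculated value. Set side by side, C9-C4 at the transition state, 2.62 Å, is shorter than C8-C3, 2.68 Å. The forecaster's guess that C8-C3 would be the shorter of the two does not hold.

A distance alone does not say how much bonding there is, and for that a convention is needed: charges are IAO charges and bond orders are Wiberg bond orders in the IAO basis, at B3LYP-D3(BJ)/def2-SVP. By that measure, C9-C4 has made 12% of its change in bond order at the transition state, and C8-C3 has made 11% of its change in bond order. What about the bonds that are already there? The alkene keeps C4-C3 with a bond order of 1.78, and partner A keeps C9-O2 with a bond order of 1.25. Has charge moved between the partners? In the calculation, partner A has given up 0.09 e of charge at the transition state. As to where the saddle point lies along the path, the blind forecast that the transition state would be early holds: the transition state is early.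

Which orbital pairing lies closer in energy? Here the gap from the HOMO of partner B to the LUMO of partner A at B3LYP-D3(BJ)/def2-SVP, 6.4 eV, is larger than the gap from the HOMO of partner A to the LUMO of partner B at B3LYP-D3(BJ)/def2-SVP, 4.4 eV.

Only now does the height of the barrier come into question, and an energy needs its terms stated: the level is ωB97M-V/def2-TZVP//B3LYP-D3(BJ)/def2-SVP in the gas phase and the energies are given in free energy (low modes after Grimme, 1 M), unless something else is named; a barrier is counted from the complex of the two partners. What does it cost to bend each partner, and what comes back? In the decomposition, the 3.2 kcal/mol of electronic energy to distort partner A, the 1.5 kcal/mol of electronic energy to distort partner B and the electronic interaction energy of -9.4 kcal/mol between them add up to the barrier of -4.7 kcal/mol in electronic energy above the separated molecules at B3LYP-D3(BJ)/def2-SVP in the gas phase. Where does the path end? The calculation finds a reaction energy in free energy (low modes after Grimme, 1 M) between the minima at the two ends of the path at ωB97M-V/def2-TZVP//B3LYP-D3(BJ)/def2-SVP in the gas phase that comes to -87.6 kcal/mol. Does a continuum change the picture? For one model, going from the gas phase to the SMD (solvation model based on density) continuum model of acetonitrile at B3LYP-D3(BJ)/def2-SVP, in electronic energy, lowers the barrier, counted from the separated molecules, by 1.3 kcal/mol. How high, finally, is the climb from the complex? Computed for this step is a barrier of 2.1 kcal/mol in free energy (low modes after Grimme, 1 M) above the complex of the two partners at ωB97M-V/def2-TZVP//B3LYP-D3(BJ)/def2-SVP in the gas phase. The blind forecast of 12.0 kcal/mol for the barrier in free energy (low modes after Grimme, 1 M) above the complex of the two partners at ωB97M-V/def2-TZVP//B3LYP-D3(BJ)/def2-SVP in the gas phase lies 9.9 kcal/mol over the calculated value.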